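`O=[c:8]1[o:6][c:5](C(F)F)[n:2][s:1]1`

On C5 of the ring in `O=[c:8]1[o:6][c:5](C(F)F)[n:2][s:1]1` sits a difluoromethyl group, a carbon bearing one hydrogen and two fluorines. The ring neighbours of C5 are N2 and O6. C8, the other ring carbon, carries an exocyclic oxygen and is bonded to O6 and S1. The reaction as drawn is `O=[c:8]1[o:6][c:5](C(F)F)[n:2][s:1]1>>O=[C:8]=[O:6].FC(F)[C:5]#[N+:2][S-:1]`.

The step drawn here, read from left to right, is a loss of carbon dioxide from a 1,3,4-oxathiazol-2-one to a nitrile sulfide.

What does the starting molecule look like as a whole? It is a five-membered ring that runs S1, N2, C5, O6, C8 and back to S1. Three of its five ring atoms are heteroatoms, one each of sulfur, nitrogen and oxygen. S1, N2 and O6 carry no substituent, and the molecule carries no formal charge.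

Which bonds are cut? Two bonds break, both in the ring: C5-O6 breaks, and S1-C8 breaks. These two cuts flank the C8-O6 bond. They divide the ring into a two-atom fragment, C8 with O6, and a three-atom fragment, C5 with N2 and S1. No new bond joins atoms that were apart in the reactant, and the ring is gone on the product side.

What does each fragment become? In the two-atom fragment, C8-O6 rises to a double bond. C8 now bears two double bonds to oxygen, one to O6 and one to its exocyclic oxygen, and this is `O=C=O`. The three-atom fragment is the open chain `FC(F)[C:5]#[N+:2][S-:1]`. Its new feature is the triple bond C5-N2. C5 now bears the difluoromethyl group and N2, N2 bears a formal positive charge, and S1, bonded to N2 alone, bears a formal negative charge at the end of the chain.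

B3LYP-D3(BJ)/def2-SVP for energies, geometries and harmonic frequencies alike, an ideal gas at 298.15 K and 1 atm; in this class one molecule passes through the saddle point, and barriers count from the reactant at its lowest located minimum.

Added here are the changes in zero-point energy and thermal enthalpy and the entropy term, which is minus the temperature times the change in entropy.

This reaction's barrier: 39.0 kcal/mol in electronic energy, 34.9 kcal/mol in free energy; the correction is -4.1 kcal/mol.

By itself the entropy term is -2.5 kcal/mol: on one molecule's way to the saddle point, translation and nearly all rotation stay as they were.

In the 197 reactions counted for this class the median correction is -3.4 kcal/mol, four in five from -4.0 kcal/mol to -2.9 kcal/mol; here it lies under that range.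

What to try on a further reaction of the class: take off 3.4 kcal/mol, allow a margin of 0.6 kcal/mol; at least four cases in five stayed inside that.

39.0 kcal/mol less 3.4 kcal/mol leaves 35.6 kcal/mol; computed: 34.9 kcal/mol; the gap, 0.7 kcal/mol, lies outside the margin.

How often such an estimate holds was counted on some computed cases of the class; for further cases it may hold less often.

This step's electronic barrier is better taken from ωB97M-V/def2-TZVP, which on the same geometries gives 47.8 kcal/mol.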